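The forecaster had the two drawn structures, the list of bonds that change, the level and the medium, and no number from any calculation. The reactant `OCC#C[C@@H:5]1[NH:8][CH2:4]1` is an aziridine: C5, N8 and C4 make up the three-membered ring, C5 carries H5 and an alkynyl chain that closes in a hydroxymethyl group, and C4 is a methylene. In the product `OC[C+]=C=[C-:5][NH:8][CH3:4]` the ring is gone. C5-C4 breaks, C5-H5 breaks, and C4-H5 forms, so that C4 is drawn as a methyl group on N8, while C5 keeps N8 and the carbon chain and bears a formal negative charge, with the formal positive charge two carbons further out. The three reacting atoms H5, C4 and C5 form a ring of three at the saddle point.

The forecaster reasoned that the step is the reverse of a carbene-type insertion and that C5 would be left as a divalent carbon. It reasoned that such a centre should cost a great deal of energy against a closed ring, even with help that it expected from the lone pair on N8 and from the alkyne. The transition state should therefore look like the product, in the forecaster's view. The forecaster argued that H5 could only be handed over while C5 and C4 were still within reach of each other, so that C5-C4 should be much stretched without being severed. The new bond C4-H5 was expected to be still long at that point. The forecaster assumed that the back reaction would need almost no activation, and it reasoned that the forward barrier should then be set by the energy cost of the product.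

The geometry comes before the energies. The calculation places C5-C4 at 1.50 Å in the reactant as the data set optimised it and C5-H5 at 1.09 Å. At the saddle point it gives 1.28 Å for C4-H5 and 1.39 Å for C5-H5 and 1.91 Å for C5-C4 at the transition state, and for the finished methyl group it gives C4-H5 at 1.09 Å in the product as the data set optimised it.

For the electronic side of the same picture, charges are IAO charges and bond orders are Wiberg bond orders in the IAO basis, at B3LYP-D3(BJ)/def2-SVP on the data set's geometries. On how far each bond has come: C4-H5 has made 54% of its change in bond order at the transition state, C5-H5 has made 57% of its change in bond order, and C5-C4 has made 55% of its change in bond order. On the average of these, the three forming and breaking bonds have made 55% of their change in bond order on average. For the bond to nitrogen the calculation gives a C5-N8 bond order of 1.03.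

Now the energies, for which barriers are counted from the reactant as the data set optimised it; unless something else is named they are given in electronic energy, in the gas phase, at B97-D3/def2-mSVP. The energies at B97-D3/def2-mSVP are those of the data set of Grambow, Pattanaik and Green; the set checked that the motion of the imaginary mode fits the bonds that change and reports no path followed down from the saddle point; bond orders, charges and any energy named at B3LYP-D3(BJ)/def2-SVP are ours, on the data set's geometries. The calculation gives a barrier of 69.9 kcal/mol in electronic energy at B97-D3/def2-mSVP in the gas phase (above the reactant as the data set optimised it). Between the two sides it gives a reaction energy of 10.4 kcal/mol in electronic energy at B97-D3/def2-mSVP in the gas phase (between the two sides as the data set optimised them). For the way back it gives a 59.5 kcal/mol reverse barrier in electronic energy at B97-D3/def2-mSVP in the gas phase (above the product as the data set optimised it). At this level the back reaction needs far more activation than the forecaster assumed, so the energy cost of the product does not set the forward barrier. A second functional on the same geometries gives a barrier of 73.2 kcal/mol in electronic energy at B3LYP-D3(BJ)/def2-SVP//B97-D3/def2-mSVP in the gas phase (above the reactant as the data set optimised it).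

The verdicts can be taken item by item. On the new bond to hydrogen, the blind forecast of 1.35 Å for C4-H5 at the transition state came out 0.07 Å too long, which counts as a hit. On the ring bond, the forecast of 2.25 Å for C5-C4 came out 0.34 Å too long. On the position of the saddle point, the blind forecast that the transition state would be late does not hold: the transition state is central. On the height, the blind forecast of 65.0 kcal/mol for the barrier in electronic energy at B97-D3/def2-mSVP in the gas phase (above the reactant as the data set optimised it) came out 4.9 kcal/mol too low.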